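The forecaster could see the drawn structures on both sides of the arrow and the bonds that change between them. It saw no energy and no length from the calculation. The reaction as drawn is `C(O[C@@H](C[C@@]1(C)[C@H]2C[C@H](C=C(C(=O)OC)[C@]2(C)[CH:8]=[CH:9][C:1]1O)O)c1cocc1)(=O)C.O=C([CH:4]=[CH2:2])OC>>C1[C@H](O)C[C@H]2[C@@](C)([CH:8]=[CH:9][C@:1]([CH2:2][CH:4]C(OC)=O)(O)[C@]2(C[C@H](OC(=O)C)c2cocc2)C)C=1C(OC)=O`.

What do the structures show? On the left, C1 of the substrate carries a hydroxyl group and an unpaired electron, and it is bonded to C9 of the double bond between C8 and C9. In the methyl acrylate, C2 is the methylene end and C4 bears the ester group. On the right, C1-C2 is a new bond and the radical carbon is C4.

The change drawn is an addition of a carbon radical to an alkene bearing an acceptor group.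

How high should the barrier be? The forecaster reasoned that the oxygen lone pair of the hydroxyl group would make the radical nucleophilic and well matched to the acrylate. It expected this polar match and the open methylene end to lower the barrier. The forecaster also reasoned that delocalisation into the double bond would be lost as C1 pyramidalised, and that this would raise the barrier. It thought that the quaternary ring carbon beside C1 would hinder the approach of the acrylate. It expected part of the contact between the bound partners to be lost at the saddle point, and it reasoned that this would make the barrier somewhat larger. The forecaster weighed these effects against one another and arrived at a single expected value.

How long should the forming bond be at the transition state? The forecaster reasoned that a stabilised radical should give a transition state somewhat later than that of a reactive alkyl radical. It expected the forming bond to stay long even so.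

A neural network potential named OrbMol v2 supplied both energies and geometries. The zero is the partners' complex, in gas-phase electronic energy.

What is the barrier? The calculation finds a 24.9 kcal/mol barrier. The blind forecast of 11.0 kcal/mol for the barrier lies 13.9 kcal/mol under the calculated value. For the step as a whole, the energy comes to a reaction energy of 12.2 kcal/mol, from start to end of the path. Only one starting conformer and arrangement of the partners was followed.

What happens to the bonds around the two reacting carbons? Within the acrylate, the computation shows C2-C4 of length 1.32 Å at the path's start, then a C2-C4 distance of 1.39 Å in the transition structure and a C2-C4 distance of 1.48 Å at the product end of the path. Inside the substrate, beside the radical carbon, the optimised structures have C9-C1 of length 1.38 Å at the reactant end of the path, then a C9-C1 distance of 1.46 Å at the saddle point and a C9-C1 distance of 1.51 Å in the path's last minimum. In the same ring, the computed values are a C8-C9 distance of 1.37 Å at the reactant end of the path, then a C8-C9 distance of 1.33 Å in the transition state and a C8-C9 distance of 1.32 Å at the path's product end.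

The remaining question is the new bond itself. It shows C1-C2 measuring 1.58 Å at the product end of the path and a C1-C2 distance of 2.08 Å at the saddle point. The guess of 2.23 Å for C1-C2 is 0.15 Å longer than the calculated value. The potential imitates ωB97M-V in def2-TZVPD. The drawing leaves out a hydrogen bond from a hydroxyl hydrogen of the substrate to a carbonyl oxygen of the methyl acrylate, present at the transition state and at the end.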